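In `CCOc1cccc[n:3]1` the ring nitrogen N3 has a ring carbon bearing an ethoxy group as its neighbour. In `C1CC1[CH2:2][Br:9]` the methylene carbon C2 bears Br9 and a cyclopropyl group. The two molecules meet in the step `CCOc1cccc[n:3]1.C1CC1[CH2:2][Br:9]>>CCOc1cccc[n+:3]1[CH2:2]C1CC1.[Br-:9]`. As drawn, from left to right, this step is a Menshutkin-type alkylation of an azine at nitrogen by an alkyl halide. N3-C2 forms and C2-Br9 breaks in the same step. The product side has a formal positive charge on N3 and a bromide anion.

The forecaster expected the ethoxy group to push electron density into the ring and to make N3 a somewhat better donor, but the latter is probably mistaken, since in solution the inductive pull of a neighbouring alkoxy group makes a pyridine nitrogen a poorer donor. The forecaster thought that the same group should also get in the way of the new bond at N3. The forecaster expected this hindrance and the supposed gain in donor strength to offset each other roughly. A barrier like that of plain pyridine with a primary bromide would be the starting guess. The cyclopropyl ring should help to carry positive charge at C2 and should lower the barrier a little. Bromide was expected to leave readily. The forecaster reasoned that the step would create separated charges, and that a polar medium should stabilize the ions well. The forecaster concluded that the reaction energy should come out negative for separated ions.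

How high does the calculation place the saddle point? What follows is electronic energy at ωB97M-V/def2-TZVP on geometries from B3LYP-D3(BJ)/ma-def2-SVP (with p functions on hydrogen) in a conductor-like polarizable continuum model of acetonitrile wherever nothing else is named, with each barrier counted from the separated molecules; the geometries were optimised in that medium too. The calculation finds a barrier in electronic energy above the separated molecules at ωB97M-V/def2-TZVP//B3LYP-D3(BJ)/ma-def2-SVP (with p functions on hydrogen) in a conductor-like polarizable continuum model of acetonitrile that comes to 16.9 kcal/mol. The blind forecast of 23.0 kcal/mol for the barrier in electronic energy above the separated molecules at ωB97M-V/def2-TZVP//B3LYP-D3(BJ)/ma-def2-SVP (with p functions on hydrogen) in a conductor-like polarizable continuum model of acetonitrile lies 6.1 kcal/mol over the calculated value.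

What is called the barrier depends on the kind of energy. Zero-point energy gives a barrier in electronic energy with zero-point energy above the separated molecules at ωB97M-V/def2-TZVP//B3LYP-D3(BJ)/ma-def2-SVP (with p functions on hydrogen) in a conductor-like polarizable continuum model of acetonitrile that comes to 17.1 kcal/mol. The enthalpy of activation is the heat content of the saddle point minus that of the starting molecules: electronic energy plus zero-point and thermal energy plus the pressure-volume term. For enthalpy the path has a barrier in enthalpy above the separated molecules at ωB97M-V/def2-TZVP//B3LYP-D3(BJ)/ma-def2-SVP (with p functions on hydrogen) in a conductor-like polarizable continuum model of acetonitrile that comes to 17.5 kcal/mol. Free energy brings a barrier in free energy (harmonic, 1 atm) above the separated molecules at ωB97M-V/def2-TZVP//B3LYP-D3(BJ)/ma-def2-SVP (with p functions on hydrogen) in a conductor-like polarizable continuum model of acetonitrile that comes to 27.7 kcal/mol. Treating the low modes after Grimme gives a barrier in free energy (low modes after Grimme, 1 atm) above the separated molecules at ωB97M-V/def2-TZVP//B3LYP-D3(BJ)/ma-def2-SVP (with p functions on hydrogen) in a conductor-like polarizable continuum model of acetonitrile that comes to 29.7 kcal/mol. Changing the standard state gives a barrier in free energy (harmonic, 1 M) above the separated molecules at ωB97M-V/def2-TZVP//B3LYP-D3(BJ)/ma-def2-SVP (with p functions on hydrogen) in a conductor-like polarizable continuum model of acetonitrile that comes to 25.8 kcal/mol. The same standard state with the Grimme treatment brings a barrier in free energy (low modes after Grimme, 1 M) above the separated molecules at ωB97M-V/def2-TZVP//B3LYP-D3(BJ)/ma-def2-SVP (with p functions on hydrogen) in a conductor-like polarizable continuum model of acetonitrile that comes to 27.8 kcal/mol.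

Up to here every count has begun at the separated molecules. The two partners also form a complex, the minimum at the reactant end of the path, and that minimum is a starting point of its own. From it the calculation has a barrier in electronic energy above the complex of the two partners at ωB97M-V/def2-TZVP//B3LYP-D3(BJ)/ma-def2-SVP (with p functions on hydrogen) in a conductor-like polarizable continuum model of acetonitrile that comes to 19.2 kcal/mol. In enthalpy the path shows a barrier in enthalpy above the complex of the two partners at ωB97M-V/def2-TZVP//B3LYP-D3(BJ)/ma-def2-SVP (with p functions on hydrogen) in a conductor-like polarizable continuum model of acetonitrile that comes to 18.2 kcal/mol. Free energy shows a barrier in free energy (harmonic, 1 atm) above the complex of the two partners at ωB97M-V/def2-TZVP//B3LYP-D3(BJ)/ma-def2-SVP (with p functions on hydrogen) in a conductor-like polarizable continuum model of acetonitrile that comes to 19.1 kcal/mol.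

What remains is where the step leads. The step ends in a -14.9 kcal/mol reaction energy in electronic energy between the separate, relaxed molecules of the two sides at ωB97M-V/def2-TZVP//B3LYP-D3(BJ)/ma-def2-SVP (with p functions on hydrogen) in a conductor-like polarizable continuum model of acetonitrile. The blind forecast of -4.0 kcal/mol for the reaction energy in electronic energy between the separate, relaxed molecules of the two sides at ωB97M-V/def2-TZVP//B3LYP-D3(BJ)/ma-def2-SVP (with p functions on hydrogen) in a conductor-like polarizable continuum model of acetonitrile lies 10.9 kcal/mol over the calculated value. The path has a -18.0 kcal/mol reaction energy in electronic energy between the minima at the two ends of the path at ωB97M-V/def2-TZVP//B3LYP-D3(BJ)/ma-def2-SVP (with p functions on hydrogen) in a conductor-like polarizable continuum model of acetonitrile. The calculation also gives a -20.6 kcal/mol reaction energy in electronic energy between the minima at the two ends of the path at B3LYP-D3(BJ)/ma-def2-SVP (with p functions on hydrogen) in a conductor-like polarizable continuum model of acetonitrile.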